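Which bonds change in the step `COC(=O)C[C:8](=[CH2:7])[CH2:6][O:3][S@@:5](C)=O>>COC(=O)C[C:8]([CH2:7][S:5](C)(=O)=[O:3])=[CH2:6]`, what is its barrier at two levels of theory, where does this step stand among its like, and what carries over to a next step of the class? C7-S5 has to be made and C6-O3 has to be broken. The step drawn here, read from left to right, is a [2,3] rearrangement of an allyl sulfinate to an allyl sulfone. The reactant `[CH2:7]=[C:8]([CH2:6][O:3][S@@:5](C)=O)CC(=O)OC` is a methyl ester whose alpha carbon, a methylene, is joined to C8. C8 carries a double bond to the terminal methylene C7 and a single bond to the methylene C6, and C6 bears O3. O3 links C6 to S5, a stereocentre as drawn, which also bears a methyl group and one oxo oxygen. As C7-S5 forms, C7-C8 drops to a single bond, C8-C6 rises to a double bond and O3-S5 rises to a double bond. At the saddle point the reacting atoms form a ring of five atoms. In the product `[CH2:6]=[C:8](CC(=O)OC)[CH2:7][S:5](C)(=O)=[O:3]`, S5 bears C7, the methyl group and two oxo oxygens, O3 among them, and C6 is the new terminal methylene. On geometries from B3LYP-D3(BJ)/def2-SVP throughout: electronic energies in the gas phase, with barriers from the reactant at its lowest located minimum. -1.8 kcal/mol: by so much this step's barrier moves from M06-2X/def2-TZVP, 41.4 kcal/mol, to ωB97M-V/def2-TZVP, 39.6 kcal/mol. The moves of 98 steps computed alike in its class have the median -1.5 kcal/mol; eight of ten of those steps lie between -1.9 kcal/mol and -1.1 kcal/mol: this step lies inside that span. What carries over to a next step computed alike is the barrier at M06-2X/def2-TZVP plus the class's median, with an allowance of 0.4 kcal/mol, as an estimate of the barrier at ωB97M-V/def2-TZVP: the sum lay that near in eight of ten or more of the steps counted. This step's own barriers, 41.4 kcal/mol at M06-2X/def2-TZVP and 39.6 kcal/mol at ωB97M-V/def2-TZVP, differ by 1.8 kcal/mol; with the median added the sum reads 39.9 kcal/mol and misses by 0.3 kcal/mol: within the allowance. This step belongs to the 98 steps counted.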